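The bonds to make in `O=[C:7]=[CH:3]Br.C[Si](C)(C)CC[CH:8]=[O:9]>>C[Si](C)(C)CC[C@H:8]1[C@H:3](Br)[C:7](=O)[O:9]1` are C3-C8 and C7-O9. The step drawn here, read from left to right, is a [2+2] cycloaddition of a ketene with a carbonyl compound to a beta-lactone. C3-C7 drops to a single bond, and so does C8-O9; no atom pair comes apart. The ketene `O=[C:7]=[CH:3]Br` is bromoketene: C7 is the middle carbon of two cumulated double bonds, with the terminal oxygen on one side and C3 on the other, and C3 carries a bromine and one hydrogen. The carbonyl partner `C[Si](C)(C)CC[CH:8]=[O:9]` is an aldehyde: C8 carries one hydrogen, O9 by a double bond, and a two-carbon chain that ends at a silicon with three methyl groups. The product `C[Si](C)(C)CC[C@@H:8]1[O:9][C:7](=O)[C@H:3]1Br` has a four-membered ring. In it C7 is the carbonyl carbon of a cyclic ester, bonded to O9 and C3, and O9 is the ring oxygen between C7 and C8. C3 and C8 are both stereocentres in the drawing, C3 with its bromine and hydrogen, C8 with its hydrogen and the silicon-bearing chain. Each is drawn with a defined configuration. All energies are electronic energies in the gas phase; by reaction energy is meant the difference between the separate, relaxed molecules of the two sides; one set of geometries, optimised at B3LYP-D3(BJ)/def2-SVP, serves both levels. This step's reaction energy reads -36.5 kcal/mol at M06-2X/def2-TZVP and -38.2 kcal/mol at ωB97M-V/def2-TZVP, a shift of -1.7 kcal/mol. For this class (383 counted steps), the shift has a median of -1.7 kcal/mol, eight of ten from -2.2 kcal/mol to -1.2 kcal/mol; this step, one of those counted, lies inside that span. For a further step of this class, take 1.7 kcal/mol off its reaction energy at M06-2X/def2-TZVP to estimate the one at ωB97M-V/def2-TZVP, give or take 0.5 kcal/mol, as far as that span reaches from the median; it is the shift's spread that the margin measures: how near either level comes to the true value is another matter. Worked on this step, -36.5 kcal/mol less 1.7 kcal/mol makes -38.2 kcal/mol: the value at ωB97M-V/def2-TZVP, to the tenth.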